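The cyclopropyl member: `FC(F)(F)[C:3]1=[C:8](C(F)(F)F)[C@@:4]2(C3CC3)O[C@@H:5]1[CH:1]=[CH:2]2>>FC(F)(F)[C:3]#[C:8]C(F)(F)F.C1CC1[c:4]1o[cH:5][cH:1][cH:2]1`. The 3-fluorophenyl member: `Fc1cccc([C@:4]23O[C@H:5]([CH:1]=[CH:2]2)[C:3](C(F)(F)F)=[C:8]3C(F)(F)F)c1>>Fc1cccc(-[c:4]2o[cH:5][cH:1][cH:2]2)c1.FC(F)(F)[C:3]#[C:8]C(F)(F)F`.

Each of the two reactions drawn here, read from left to right, is a retro-Diels-Alder loss of an alkyne from a 7-oxanorbornadiene to a furan.

Same in both members: a six-membered carbon ring spanned by one bridging oxygen, with a trifluoromethyl group on each carbon of one of its two double bonds. The bridgeheads are C4 and C5, and the oxygen links them. C5 carries a hydrogen. One two-carbon bridge is C1 and C2, joined by a double bond, with C1 on C5 and C2 on C4. The other is C3 and C8, also joined by a double bond, with C3 on C5 and C8 on C4; these two carry the trifluoromethyl groups.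

Two bonds break, C4-C8 and C5-C3, and no new bond forms between separate atoms. C3-C8 is drawn double in the reactant and triple in the product. Writing the furan with localised bonds, C4-C2 and C1-C5 rise to a double bond and C2-C1 drops to a single bond. The oxygen stays on C4 and C5.

The one change between the members is the group on C4: a cyclopropyl ring in the cyclopropyl member, a 3-fluorophenyl ring in the 3-fluorophenyl member, each attached through one ring carbon. So the varied group sits directly on a reacting atom, at one end of the breaking C4-C8 bond.

Products: the same alkyne in both, C3 and C8 with a trifluoromethyl group on each, plus a furan carrying the varied group on C4, next to the ring oxygen.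

A barrier means, for both members, the height above the reactant at its lowest located minimum; the numbers compared are barriers at B3LYP-D3(BJ)/def2-SVP in the gas phase; no lower barrier is named where the two lie within 1.0 kcal/mol; both kinds of energy are computed on one set of geometries, optimised at B3LYP-D3(BJ)/def2-SVP, with the harmonic frequencies from there; 298.15 K and 1 atm, ideal gas, are the conditions of the free energies.

The barriers in electronic energy are 31.1 kcal/mol for the cyclopropyl member and 28.6 kcal/mol for the 3-fluorophenyl member: the two lie 2.5 kcal/mol apart, and the 3-fluorophenyl member has the lower barrier.

The cyclopropyl member comes to a barrier of 28.1 kcal/mol in free energy, the 3-fluorophenyl member to one of 25.6 kcal/mol; the gap is 2.5 kcal/mol, and the lower barrier is the 3-fluorophenyl member's.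

Going from electronic energy to free energy, the barrier of the cyclopropyl member moves by -3.0 kcal/mol, that of the 3-fluorophenyl member by -3.0 kcal/mol: taken as the 3-fluorophenyl member's barrier less the cyclopropyl member's, the gap is -2.5 kcal/mol before the change and after, the same to the tenth.

Taking the counted pairs of the class together, 202 pairs of 157 reactions, the sizes of the moves have these medians: 3.7 kcal/mol for a barrier, 0.2 kcal/mol for a gap; for eight of ten gaps the move is 0.5 kcal/mol or less; where the gap is called in electronic energy, in 95 pairs, the order holds in free energy in 82, turns in none and is too close to call in 13; the count takes in this pair too.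

Should a further pair of this class come up, the gap in electronic energy stands for the gap in free energy, give or take 0.5 kcal/mol in eight cases of ten; a barrier by itself moves by 3.7 kcal/mol in the median, at least twice as far as a gap (0.2 kcal/mol); these numbers are on the change of the kind of energy alone, not on how true the harmonic treatment is.

With 0.0 kcal/mol, the move of this pair's gap lies within the allowance of 0.5 kcal/mol; the 3-fluorophenyl member has the lower barrier in electronic energy and in free energy alike: the order holds.

How often such an estimate holds was counted on some computed cases of the class; for further cases it may hold less often.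

B3LYP-D3(BJ)/def2-SVP puts the electronic barriers too low: on the same geometries ωB97M-V/def2-TZVP gives 37.3 kcal/mol for the cyclopropyl member and 35.7 kcal/mol for the 3-fluorophenyl member.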